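The question: starting from the structures in `C=C/[CH:6]=[N+:8](/C)[CH2-:3].FC(F)(F)[CH:1]=[CH2:2]>>C=C[C@H:6]1[N:8](C)[CH2:3][C@H:1](C(F)(F)F)[CH2:2]1`, which bonds change, how high is the barrier, where does the transition state lie, and how far have the forming bonds come there?

The reacting atoms form a ring of five: C6, N8, C3, C1 and C2. Three of these atoms come from the ylide `C=C/[CH:6]=[N+:8](/C)[CH2-:3]`: C6, N8 and C3. N8 stands in the middle with a positive formal charge and a methyl group, C6 is double-bonded to it and carries the vinyl group, and C3 is a methylene end with a negative formal charge. The other two come from the alkene `FC(F)(F)[CH:1]=[CH2:2]`, where C1 bears the trifluoromethyl group and C2 is a methylene end. Two bonds form, C6-C2 and C3-C1. Each joins an end of the ylide to a carbon of the alkene. C6-N8 drops to a single bond. C2-C1 drops to a single bond. The drawn product `C=C[C@@H:6]1[CH2:2][C@@H:1](C(F)(F)F)[CH2:3][N:8]1C` keeps the vinyl group on C6, the trifluoromethyl group on C1 and the methyl group on N8, and neither formal charge remains. Its ring has one nitrogen and four carbons. The transition state is endo, with the trifluoromethyl group as the reference.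

As drawn, from left to right, this step is a 1,3-dipolar cycloaddition of an azomethine ylide to an alkene.

Before any height can be named, the terms need fixing. The setting, unless another is named: electronic energy, B3LYP-D3(BJ)/def2-SVP, the gas phase, with a barrier measured from the complex of the two partners. For the bonds, charges are IAO charges and bond orders are Wiberg bond orders in the IAO basis. The path has a single stage.

How high is the barrier? The calculation finds a 2.0 kcal/mol barrier at B3LYP-D3(BJ)/def2-SVP in the gas phase, in electronic energy, above the complex of the two partners. Beside it stands a 2.5 kcal/mol barrier at ωB97M-V/def2-TZVP//B3LYP-D3(BJ)/def2-SVP in the gas phase, in electronic energy, above the complex of the two partners.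

Where does the transition state lie on the path? The transition state comes at 30% of the stretch of the path in which the bonds change.

How far have the two forming bonds come at the transition state? The two forming bonds have made 21% of their change in bond order at the transition state, on average: by that measure (under 40% early, over 60% late) it is early; where it lies on the way, in per cent of the stretch, is another measure.

The atoms to look at now are C6 and C2, then C3 and C1. 30% of the way along the stretch of the path in which the bonds change, the electronic energy at B3LYP-D3(BJ)/def2-SVP in the gas phase lies 2.0 kcal/mol above the complex of the two partners; C6-C2 measures 2.48 Å (bond order 0.25), C3-C1 measures 2.43 Å (0.25).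

Turn again to C6-C2 and C3-C1, the two bonds that form. 97% of the way along that stretch, the energy lies at -39.3 kcal/mol; C6-C2 measures 1.71 Å (bond order 0.90), C3-C1 measures 1.69 Å (0.90).

The point at 97% of that stretch is not the path's end: its energy stands 11.3 kcal/mol above the minimum at the product end of the path. For the whole step, the calculation gives a reaction energy of -50.6 kcal/mol at B3LYP-D3(BJ)/def2-SVP in the gas phase, in electronic energy, between the minima at the two ends of the path. For steps of this kind the more reliable ωB97M-V/def2-TZVP puts the reaction energy about 9 kcal/mol lower than B3LYP-D3(BJ)/def2-SVP does, which would make it about -60 kcal/mol for this step.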